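Read as drawn, the two reactants put different groups on their reacting atoms. In `Fc1ccc([C:4]#[N+:2][O-:3])cc1` the carbon C4 carries the para-fluorophenyl ring and is triply bonded to N2, which bears a formal positive charge; the oxygen O3, formally negative, has N2 as its only neighbour. In `C[C:8](Br)=[CH2:5]` the double bond joins two unlike ends. C5 is a plain methylene carbon, and C8 holds a methyl group and a bromine atom.

The fork lies in how these ends pair up. On the substituted carbon at oxygen path, C4-C5 forms and O3-C8 forms, which gives `C[C@:8]1(Br)[O:3][N:2]=[C:4](c2ccc(F)cc2)[CH2:5]1`, with the bromine and the methyl group on the ring carbon next to oxygen. On the substituted carbon at carbon path, C4-C8 forms and O3-C5 forms, which gives `C[C@:8]1(Br)[C:4](c2ccc(F)cc2)=[N:2][O:3][CH2:5]1`, where the same carbon stands next to the one that bears the aryl group. On either path the reacting atoms form a ring of five atoms at the transition state. The drawn products show the triple bond C4-N2 reduced to a double bond and the alkene double bond reduced to a single bond.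

From the structures alone, a forecaster expected the two ends of each partner to sort themselves by size and by polarity. The forecaster reasoned that C4 would be the less accessible terminus, since it carries the aryl group. It thought that O3 would be the small terminus, and mistook it for the one that seeks electrons, which in a nitrile oxide is the carbon. The forecaster judged that C8 should tolerate positive character best of the two alkene carbons, and that it should also be the one least open to approach. The forecaster argued that both considerations would point the same way, with C4 going to the open methylene end and O3 to the substituted carbon. The forecaster expected that the substituted carbon at oxygen path would have the lower barrier, and that the margin would be a clear one.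

Before any value is quoted, the convention: energies are given in electronic energy at ωB97M-V/def2-TZVP//B3LYP-D3(BJ)/def2-SVP in the gas phase, unless something else is named, and a barrier is counted from the separated molecules. On which barrier lies below the other, the blind forecast that the substituted carbon at oxygen path would have the lower barrier holds: the barrier in electronic energy above the separated molecules at ωB97M-V/def2-TZVP//B3LYP-D3(BJ)/def2-SVP in the gas phase on the substituted carbon at oxygen path, 14.9 kcal/mol, is lower than that on the substituted carbon at carbon path, 16.4 kcal/mol. The blind forecast of 3.0 kcal/mol for the gap by which the substituted carbon at oxygen path would lie below the other, both barriers taken in electronic energy above the separated molecules at ωB97M-V/def2-TZVP//B3LYP-D3(BJ)/def2-SVP in the gas phase, came out 1.5 kcal/mol too large, which counts as a hit.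

In the calculation, the substituted carbon at oxygen path is favoured over the substituted carbon at carbon path, of the paths computed, and the barrier in electronic energy above the separated molecules at ωB97M-V/def2-TZVP//B3LYP-D3(BJ)/def2-SVP in the gas phase of the substituted carbon at oxygen path lies 1.5 kcal/mol below that of the substituted carbon at carbon path. At the level of the geometries themselves, the barrier in electronic energy above the separated molecules at B3LYP-D3(BJ)/def2-SVP in the gas phase on the substituted carbon at carbon path, 12.4 kcal/mol, is higher than that on the substituted carbon at oxygen path, 9.9 kcal/mol. For the products, the reaction energy in electronic energy between the separate, relaxed molecules of the two sides at ωB97M-V/def2-TZVP//B3LYP-D3(BJ)/def2-SVP in the gas phase on the substituted carbon at carbon path, -47.4 kcal/mol, is higher than that on the substituted carbon at oxygen path, -53.9 kcal/mol.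

What sets the two saddle points apart? For what follows, the bond orders are of Wiberg's kind, in the IAO basis and the charges are IAO charges, at B3LYP-D3(BJ)/def2-SVP. As to position along the path, the transition state is early in both paths. On the one path the two forming bonds have made 25% of their change in bond order on average at the transition state of the substituted carbon at oxygen path; on the other the two forming bonds have made 30% of their change in bond order on average at the transition state of the substituted carbon at carbon path. The evenness with which the changing bonds move is a separate question, and here the synchronicity at the transition state of the substituted carbon at carbon path, 1.00, is larger than that at the transition state of the substituted carbon at oxygen path, 0.75.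

The charges come last. On the side of the nitrile oxide, the two paths are about the same in the charge on C4 and the charge on O3, all at the transition state. The alkene carbons are where the two paths can be set side by side. The optimised saddle point of one path has C5 with a charge of -0.32 e at the transition state of the substituted carbon at oxygen path and C8 with a charge of 0.00 e. That of its rival has C5 with a charge of -0.24 e at the transition state of the substituted carbon at carbon path and C8 with a charge of -0.05 e.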